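The bonds that have to be made and broken are named by the atom labels of the reaction `NC[C:7](O[CH2:4][CH2:1][OH:3])=[O:9]>>NC[C:7]1([OH:9])O[CH2:4]1.[O:3]=[CH2:1]`. In this step, as in every member of its class, a carbon-carbon bond forms, a hydrogen-oxygen bond forms, a carbon-carbon bond breaks, a hydrogen-oxygen bond breaks, a carbon-oxygen single bond becomes a double bond and a carbon-oxygen double bond becomes a single bond; the members are steps that start from one molecule, all from two public data sets and recomputed here. The class takes in which changing bonds share an atom and leaves out all else in a structure; in size the members go up to 10 non-hydrogen atoms. The reactant `NC[C:7](=[O:9])O[CH2:4][CH2:1][OH:3]` is a single molecule, the hydroxyethyl ester of glycine. Its carbonyl carbon C7 carries the double-bonded oxygen O9, the ester oxygen and a methylene carbon with an amino group. The ester oxygen is bonded to the methylene carbon C4, C4 is bonded to the methylene carbon C1, and C1 bears the hydroxyl group, with O3 bonded to H3. The carbon skeleton changes at C4: C4-C1 breaks and C4-C7 forms. The hydrogen changes its oxygen: O3-H3 breaks and O9-H3 forms. C1-O3 rises to a double bond, and C7-O9 drops to a single bond. At the saddle point the reacting atoms C7, O9, H3, O3, C1 and C4 form a ring of six atoms. Two molecules result. C1 and O3 make up formaldehyde, `[CH2:1]=[O:3]`. The other product, `NC[C:7]1([OH:9])[CH2:4]O1`, has a new three-membered ring of C7, C4 and the former ester oxygen, and C7 now bears a hydroxyl group with O9 and H3. In this class one molecule passes through the saddle point; its barriers here are measured from the minimum at the reactant end of the path, at B3LYP-D3(BJ)/def2-SVP, gas phase, on that level's own geometries and harmonic frequencies. A barrier with zero-point energy is the electronic barrier plus the change in the energy that vibrations retain at absolute zero. With zero-point energy the barrier of this step reads 70.3 kcal/mol, in electronic energy 75.1 kcal/mol: they differ by the correction, -4.8 kcal/mol. In the 162 steps counted for this class the median correction is -3.3 kcal/mol, four in five from -4.6 kcal/mol to -2.2 kcal/mol; this step's correction lies under that range. Taking 3.3 kcal/mol off the electronic barrier of each of these steps gave the one with zero-point energy to within 1.3 kcal/mol in at least four cases in five: the margin to keep. Here: 75.1 kcal/mol less 3.3 kcal/mol leaves 71.8 kcal/mol, against 70.3 kcal/mol computed: 1.5 kcal/mol apart, outside the margin.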